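Three bonds to track in `COC(OC)[CH2:7][CH2:3][Se@:1](C)=[O:4]>>COC(OC)[CH:7]=[CH2:3].C[Se:1][OH:4]`: H7-O4 forms, H7-C7 breaks and C3-Se1 breaks. As drawn, from left to right, this step is a selenoxide syn elimination.

Reading the reactant, `COC(OC)[CH2:7][CH2:3][Se@:1](C)=[O:4]`, along the chain: Se1 carries a methyl group, the doubly bonded O4 and the methylene carbon C3. C3 is joined to a second methylene carbon, C7, and H7 is one of the two hydrogens on C7. The other carbon neighbour of C7 is the one with the two methoxy groups. H7, C7, C3, Se1 and O4 are the five atoms in play. H7 has to cross from C7 to O4. Se1 has to part from C3 and keep O4.

Two molecules come out. In `COC(OC)[CH:7]=[CH2:3]`, C7-C3 rises to a double bond, with the two methoxy groups still on the carbon next to C7. The two carbons that give up their partners are the two carbons of that double bond. In `C[Se:1][OH:4]`, Se1 keeps its methyl group and O4, and O4 now carries the former H7. The selenium-oxygen link is drawn double in the reactant and single here.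

Ground rules for what comes next: barriers are counted from the minimum at the reactant end of the path; unless something else is named they are given in electronic energy, in the gas phase, at B3LYP-D3(BJ)/def2-SVP. Likewise, charges are IAO charges and bond orders are Wiberg bond orders in the IAO basis. Along the path the bonds change in one stage.

Start with the high point of the path: where does the transition state lie? The transition state lies at 44% of the stretch of the path in which the bonds change. What do H7-O4, H7-C7 and C3-Se1 look like at that saddle point, and what does it cost in energy there? At 44% of the stretch of the path in which the bonds change the electronic energy at B3LYP-D3(BJ)/def2-SVP in the gas phase is 19.2 kcal/mol above the minimum at the reactant end of the path, with H7-O4 at 1.27 Å (bond order 0.42), H7-C7 at 1.34 Å (0.47), C3-Se1 at 2.46 Å (0.48). How far has the change in bond order come at the transition state? The three forming and breaking bonds have made 48% of their change in bond order at the transition state, on average: by that measure (under 40% early, over 60% late) it is central; where it lies on the way, in per cent of the stretch, is another measure. Stated as a barrier, and with the second level of theory beside it, how high is the step? The climb comes out as a 19.2 kcal/mol barrier in electronic energy above the minimum at the reactant end of the path at B3LYP-D3(BJ)/def2-SVP in the gas phase, and right beside it stands a 25.4 kcal/mol barrier in electronic energy above the minimum at the reactant end of the path at ωB97M-V/def2-TZVP//B3LYP-D3(BJ)/def2-SVP in the gas phase.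

Then, for H7-O4, H7-C7 and C3-Se1 again, at 74% of the stretch of the path in which the bonds change the electronic energy at B3LYP-D3(BJ)/def2-SVP in the gas phase is 8.3 kcal/mol above the minimum at the reactant end of the path, with H7-O4 at 0.99 Å (bond order 0.77), H7-C7 at 1.83 Å (0.09), C3-Se1 at 2.66 Å (0.17).

The point at 74% of that stretch is not the path's end: its energy stands 16.5 kcal/mol above the minimum at the product end of the path. For the step, the calculation gives a reaction energy of -8.2 kcal/mol in electronic energy between the minima at the two ends of the path at B3LYP-D3(BJ)/def2-SVP in the gas phase.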